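How high is the barrier for this step at palladium? The step, a hydrogen shift from the alkyl chain of a cationic palladium complex, is drawn here: `[Pd+:4]<-1(<-[P:1](C(C)C)(C(C)C)CC[P:3]1(C(C)C)C(C)C)[C@@H:5]([CH2:6]c1nc2c(ccc(c2Cl)Cl)[nH]1)C(OC)=O>>[PdH+:4]<-1<-2(<-[CH:6](c3nc4c(ccc(Cl)c4Cl)[nH]3)=[CH:5]1C(=O)OC)<-[P:3](CC[P:1]2(C(C)C)C(C)C)(C(C)C)C(C)C`. What happens here is the loss of a beta hydrogen from a cationic palladium alkyl to the metal. Arrows in the drawing mark ligand atoms that lend electrons to the metal, and arrows from neighbouring carbons stand for one side-on hold. The origin of energies and structures is a neural network potential named OrbMol v2. At the start Pd4 bears bis(diisopropylphosphino)ethane. An ethane bridge links P1 and P3, and each of these phosphorus atoms carries isopropyl groups. In the alkyl chain, C5 carries a methyl ester, and C6 carries a dichlorobenzimidazole ring, attached through the carbon between the ring nitrogens. As drawn, Pd4-H6 forms, and C6-H6 breaks; C6 joins Pd4 as part of the bound alkene. The ester and the ring stay on their carbons throughout. The complex carries one positive charge, and the counterion was left out.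

Does the hydrogen already touch the metal before the step begins? Though it is not drawn, at the start H6 and C6 are already held by Pd4, an agostic contact. Which ligand atoms lie opposite the atoms taking part on the metal? On Pd4, C5 lies opposite P1 at the start and the former H6 opposite P3 at the end; forms with the ligands rearranged were not examined. On which sides of the new double bond do the ester and the ring end up? The bound alkene ends with its two groups on opposite sides of the double bond.

The moving hydrogen comes first in the geometry. C6-H6 is 1.16 Å in the reactant form and 1.70 Å at the saddle point. At the transition state Pd4-H6 is 1.60 Å, in the product form 1.58 Å. The carbon chain follows. In the reactant form Pd4-C6 is 2.36 Å, at the saddle point 2.22 Å. At the transition state Pd4-C5 stands at 2.16 Å; it is 2.07 Å in the reactant form and 2.27 Å in the product form. At the saddle point C5-C6 stands at 1.41 Å; it is 1.51 Å in the reactant form and 1.37 Å in the product form. The phosphorus atoms complete the picture. Pd4-P3 moves from 2.24 Å through 2.32 Å at the saddle point to 2.37 Å, and Pd4-P1 passes from 2.33 Å through 2.28 Å at the saddle to 2.24 Å.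

The energies come last. OrbMol v2 approximates ωB97M-V/def2-TZVPD, and a small network trained at this level on similar steps corrected the electronic energies. Electronic energies include no zero-point energy, and a hydrogen moves in this step. Barriers start from the first minimum, as gas-phase electronic energy. The energy profile opens with a climb of 8.3 kcal/mol to the saddle point. The path began from a single initial conformer. The second minimum sits 5.2 kcal/mol above the first.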